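`O[CH3:8].C[CH2:1][CH:9]=O`

As drawn, a hydroxyl group and two further hydrogens sit beside H8 on C8 of methanol, while in propanal a carbonyl oxygen and one hydrogen sit on C9, and a methyl group and two hydrogens sit on the neighbouring C1: `O[CH3:8].C[CH2:1][CH:9]=O>>C[CH3:1].O=[CH:9][CH2:8]O`. In this step a carbon-carbon bond forms, a carbon-hydrogen bond forms, a carbon-carbon bond breaks and a carbon-hydrogen bond breaks; the steps of its class, steps that start from two molecules, taken from a public data set and computed anew, all share this pattern of bonds between the same elements. In the steps of one class the same bonds change and the same ones share an atom; the members have at most 10 non-hydrogen atoms. Methanol contributes its one carbon, C8, and the hydrogen H8 on it. Propanal is an aldehyde of three carbons, with C9 as its carbonyl carbon and C1 as the methylene carbon joined to it. Four bonds change between these atoms. In methanol the C8-H8 bond breaks, and in propanal the C1-C9 bond breaks, which parts the ethyl fragment from the formyl carbon. The C1-H8 bond forms, and the C9-C8 bond forms. At the saddle point the reacting atoms C1, H8, C8 and C9 form a ring of four atoms. New in the products are the two bonds just named: C1 now bears the former H8 in ethane, and C9 now bears C8 in glycolaldehyde, whose C8 carries the hydroxyl group next to the carbonyl carbon. The geometries come from B3LYP-D3(BJ)/def2-SVP; the barriers, electronic energies in the gas phase, count from the separated molecules. 77.7 kcal/mol at B3LYP/def2-SVP, 73.7 kcal/mol at B3LYP-D3(BJ)/def2-SVP: this step's barrier moves by -4.0 kcal/mol between the two. That move has a median of -5.7 kcal/mol in its class (86 steps computed alike) and runs from -6.9 kcal/mol to -4.4 kcal/mol in eight of ten: this step lies over the upper end of that span. What carries over to a next step computed alike is the barrier at B3LYP/def2-SVP plus the class's median, with an allowance of 1.3 kcal/mol, as an estimate of the barrier at B3LYP-D3(BJ)/def2-SVP: it held in eight of ten or more of these steps. With nothing added this step's barriers at B3LYP/def2-SVP and at B3LYP-D3(BJ)/def2-SVP lie 4.0 kcal/mol apart; adding the median gives 72.0 kcal/mol and leaves 1.7 kcal/mol: outside the allowance. This step is one of the 86 steps counted.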